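What happens, bond by bond, when the two molecules in this reaction meet?

Start with what sits on the reacting atoms in `C/[CH:4]=[CH:2]/CO.N#Cc1cccc([C:9](=[O:8])[O:7][OH:5])c1>>C[C@@H:4]1[C@@H:2](CO)[O:5]1.N#Cc1cccc([C:9]([OH:8])=[O:7])c1`. In the alkene, C4 carries a methyl group and C2 carries a hydroxymethyl group. In the other partner, O5 is the end oxygen of the peroxy chain. It holds H5 and is bonded to O7, and O7 is joined to C9. That carbon also bears the carbonyl oxygen O8 and an aromatic ring with a cyano group on it.

As drawn, from left to right, this step is an epoxidation of an alkene by a peracid (the Prilezhaev reaction).

Now count what must change as drawn. Three bonds form: C4-O5, C2-O5 and H5-O8. Two bonds break: O5-H5 and O5-O7.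

Before any numbers, take the structures alone, as a forecaster did. The forecaster thought that the cyano group should make O5 more electrophilic and lower the barrier somewhat. It expected the allylic hydroxyl group to stabilise the transition state through contact with the carbonyl oxygen of the peracid. The forecaster reasoned that the methyl group would make C4 the more nucleophilic carbon (probably a mistake, as a methyl group usually pushes π density towards the far carbon, here C2), so on that premise the bond from O5 to C4 should develop first. The forecaster expected the proton shift from O5 to O8 to lag and to finish only after the new carbon-oxygen bonds were substantially made. The transition state should be early for so exothermic an oxygen transfer, with the oxygen-oxygen bond only partly stretched. The forecaster pictured a single transition state with no intermediate, and the proton shift should fall on the slope beyond it.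

Now to the calculation. The setting, unless another is named: electronic energy, B3LYP-D3(BJ)/def2-SVP, the gas phase, with a barrier measured from the complex of the two partners. Bond orders are Wiberg bond orders in the IAO basis.

Where does the transition state lie? 35% of the stretch of the path in which the bonds change lies before the transition state. Around O5, once 35% of the stretch of the path in which the bonds change lies behind, the electronic energy at B3LYP-D3(BJ)/def2-SVP in the gas phase has come to 14.6 kcal/mol above the complex of the two partners; C4-O5 measures 2.12 Å (bond order 0.27), C2-O5 measures 2.18 Å (0.25), H5-O8 measures 1.64 Å (0.15), O5-H5 measures 1.01 Å (0.71), O5-O7 measures 1.81 Å (0.54).

How high is this saddle point? The calculation gives a barrier of 23.0 kcal/mol at ωB97M-V/def2-TZVP//B3LYP-D3(BJ)/def2-SVP in the gas phase, in electronic energy, above the complex of the two partners. The path's own profile has a barrier of 14.6 kcal/mol at B3LYP-D3(BJ)/def2-SVP in the gas phase, in electronic energy, above the complex of the two partners. The blind forecast of 14.0 kcal/mol for the barrier in electronic energy above the complex of the two partners at B3LYP-D3(BJ)/def2-SVP in the gas phase came out 0.6 kcal/mol too low, which counts as a hit.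

Next, the progress of the bonds at this point. The blind forecast that the transition state would be early holds: the several forming and breaking bonds have made 24% of their change in bond order at the transition state, on average: by that measure (under 40% early, over 60% late) it is early; where it lies on the way, in per cent of the stretch, is another measure. At the transition state, C4-O5 and C2-O5 are about equally far along, and C4-O5 is further along than O5-H5 at the transition state.

Do the bonds change together or one after the other? The blind forecast that C4-O5 would change before O5-H5 along the path holds: along the path C4-O5 changes before O5-H5. Along the path O5-O7 changes before O5-H5, and along the path H5-O8 and O5-H5 change together. In numbers, C4-O5 has made half of its change by 55% of the stretch of the path in which the bonds change, and O5-H5 has made half of its change by 86% of that stretch.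

The blind forecast that the path would run in one stage holds: the path has a single stage.

Now O5-O7 and H5-O8 deserve a look on the far side of the saddle point. Once 73% of the stretch of the path in which the bonds change lies behind, the electronic energy at B3LYP-D3(BJ)/def2-SVP in the gas phase has come to 1.2 kcal/mol above the complex of the two partners; C4-O5 measures 1.77 Å (bond order 0.63), C2-O5 measures 1.82 Å (0.61), H5-O8 measures 1.50 Å (0.27), O5-H5 measures 1.10 Å (0.59), O5-O7 measures 2.14 Å (0.14).

The point at 73% of that stretch is not the path's end: its energy stands 65.5 kcal/mol above the minimum at the product end of the path. The step has a reaction energy of -64.3 kcal/mol at B3LYP-D3(BJ)/def2-SVP in the gas phase, in electronic energy, between the minima at the two ends of the path.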